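`CC(=O)[N-:3]/[N+:9](C)=[N:6]/C(F)(F)F.C[C:7]#[CH:4]>>CC(=O)[N:3]1[N:9](C)[N:6](C(F)(F)F)[C:7](C)=[CH:4]1`

`CC(=O)[N-:3]/[N+:9](C)=[N:6]/C(F)(F)F.CS[C:7]#[CH:4]>>CS[C:7]1=[CH:4][N:3](C(C)=O)[N:9](C)[N:6]1C(F)(F)F`

One class holds both reactions shown: taken from left to right as drawn, either one is a 1,3-dipolar cycloaddition of an azimine to an alkyne.

The single change between the two reactions: a methyl group on C7 in the methyl member, a methylthio group on C7 in the methylthio member. On the left-hand side of each stands the same azimine, an open chain of three nitrogens: N3 carries an acetyl group and a formal negative charge, N9 carries a methyl group and a formal positive charge, N6 carries a trifluoromethyl group, and N9 is double-bonded to N6. Beside it stands the alkyne, with C7 triple-bonded to C4 and a hydrogen on C4. The right-hand side of each is one neutral molecule, a ring of five atoms running N3, N9, N6, C7, C4. Two new bonds appear on that side, N6-C7 and N3-C4, and they close the ring. No bond between two atoms is gone outright as drawn. What is gone is multiple bonding: N6-N9 drops to a single bond, and C7-C4 is a double bond on the right where it was a triple bond on the left. The formal charges on N3 and N9 are gone as well. The changed group sits directly on C7 on both sides, an atom whose bonds change: the substituted end of the triple bond on the left, the ring carbon bonded to N6 and C4 on the right. In the methylthio member, sulfur is the atom bonded to C7.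

At neither level is a structure relaxed again: reactants and products stand as optimised at B3LYP-D3(BJ)/def2-SVP; the four reaction energies are electronic energies, computed for the gas phase; two reaction energies within 1.0 kcal/mol of each other are too close to call; otherwise the more negative one is named as the lower; a reaction energy is, for both members, the difference between the separate, relaxed molecules of the two sides, left-hand side subtracted from right-hand side.

At B3LYP-D3(BJ)/def2-SVP, -63.8 kcal/mol is computed as the reaction energy of the methyl member, -67.6 kcal/mol as that of the methylthio member: a difference of 3.8 kcal/mol, and the methylthio member lies lower.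

The reaction energies at ωB97M-V/def2-TZVP are -62.2 kcal/mol (the methyl member) and -65.7 kcal/mol (the methylthio member); the two differ by 3.5 kcal/mol, with the methylthio member the lower.

Subtracting the methyl member's reaction energy from the methylthio member's gives the energy of a formal exchange: the methylthio member's reaction forwards, the methyl member's backwards.

On going from B3LYP-D3(BJ)/def2-SVP to ωB97M-V/def2-TZVP the reaction energy of the methyl member shifts by +1.6 kcal/mol, the one of the methylthio member by +1.9 kcal/mol; that takes the difference from -3.8 kcal/mol to -3.5 kcal/mol: a change of 0.3 kcal/mol.

The count for this class covers 570 pairs built from 377 reactions: by size, reaction energies shift by 1.6 kcal/mol in the median and differences change by 1.1 kcal/mol; eight in ten differences change by no more than 2.0 kcal/mol; 447 pairs can be ranked at B3LYP-D3(BJ)/def2-SVP, and at ωB97M-V/def2-TZVP the ranking is unchanged in 417, reversed in 1 and lost, as too close, in 29; this pair was itself counted.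

On a further pair from this class, no correction is applied: the difference at B3LYP-D3(BJ)/def2-SVP is taken over at ωB97M-V/def2-TZVP, and eight times out of ten that misses by 2.0 kcal/mol or less; of the 447 ranked pairs the ranking survives in 417; for a single reaction energy the median shift is 1.6 kcal/mol, above the difference's 1.1 kcal/mol yet under two times that; whether either level is right in itself, these counts do not say.

Carried over unchanged, this pair's difference would be off by 0.3 kcal/mol, within the 2.0 kcal/mol allowed; the methylthio member stays the lower member, at B3LYP-D3(BJ)/def2-SVP and at ωB97M-V/def2-TZVP.

How often such an estimate holds was counted on some computed cases of the class; for further cases it may hold less often.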